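In the reactant `C/[N:1]=[CH:9]/[C:8](CC(C)C)=[N+:6]=[N-:5]`, the diazo carbon C8 carries a branched alkyl chain, and its neighbour C9 is a CH doubly bonded to N1, which bears a methyl group. N6 links C8 to the terminal nitrogen N5. With labels on the reacting atoms, the step reads `CC(C)C[C:8](/[CH:9]=[N:1]/C)=[N+:6]=[N-:5]>>CC(C)C[c:8]1[cH:9][n:1](C)[n:5][n:6]1`. As drawn, from left to right, this step is a ring closure of an alpha-diazoimine to a 1,2,3-triazole. N1-N5 is the bond that forms. The product `CC(C)Cc1cn(C)nn1` contains a five-membered ring.

From these structures the forecaster reasoned that the alkyl chain on C8 would hold the open diazo form back only weakly. It reasoned that the main cost would be bending N5 toward N1 and aligning the lone pair of N1. It judged that bending a terminal nitrogen would be inexpensive. The barrier should therefore stay within what that motion costs. The forecaster expected the high-energy diazo species to release energy on forming a triazole with a new sigma bond.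

What matters next is how the barrier of this one saddle point is quoted. Unless something else is named, an energy here is an electronic energy at ωB97M-V/def2-TZVP on geometries from B3LYP-D3(BJ)/def2-SVP in the gas phase, and a barrier is counted from the reactant at its lowest located minimum. For the bare electronic energy, the calculation finds a barrier in electronic energy above the reactant at its lowest located minimum at ωB97M-V/def2-TZVP//B3LYP-D3(BJ)/def2-SVP in the gas phase that comes to 11.0 kcal/mol. The blind forecast of 12.0 kcal/mol for the barrier in electronic energy above the reactant at its lowest located minimum at ωB97M-V/def2-TZVP//B3LYP-D3(BJ)/def2-SVP in the gas phase was 1.0 kcal/mol too high, which counts as a hit.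

The same saddle point can be quoted in other kinds of energy. The zero-point correction leads to a barrier in electronic energy with zero-point energy above the reactant at its lowest located minimum at ωB97M-V/def2-TZVP//B3LYP-D3(BJ)/def2-SVP in the gas phase that comes to 10.5 kcal/mol. The enthalpy brings a barrier in enthalpy above the reactant at its lowest located minimum at ωB97M-V/def2-TZVP//B3LYP-D3(BJ)/def2-SVP in the gas phase that comes to 10.1 kcal/mol. The free energy of activation is the difference in Gibbs free energy between the transition state and the reactant, the quantity that enters a rate expression. The harmonic treatment yields a barrier in free energy (harmonic, 1 atm) above the reactant at its lowest located minimum at ωB97M-V/def2-TZVP//B3LYP-D3(BJ)/def2-SVP in the gas phase that comes to 10.8 kcal/mol. Treating the low modes after Grimme yields a barrier in free energy (low modes after Grimme, 1 atm) above the reactant at its lowest located minimum at ωB97M-V/def2-TZVP//B3LYP-D3(BJ)/def2-SVP in the gas phase that comes to 11.0 kcal/mol. A change of standard state then brings a barrier in free energy (harmonic, 1 M) above the reactant at its lowest located minimum at ωB97M-V/def2-TZVP//B3LYP-D3(BJ)/def2-SVP in the gas phase that comes to 10.8 kcal/mol. With the low modes after Grimme, the same change brings a barrier in free energy (low modes after Grimme, 1 M) above the reactant at its lowest located minimum at ωB97M-V/def2-TZVP//B3LYP-D3(BJ)/def2-SVP in the gas phase that comes to 11.0 kcal/mol.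

The starting point of the count is a separate question. The path opens from a minimum of its own, and from there the calculation finds a barrier in electronic energy above the minimum at the reactant end of the path at ωB97M-V/def2-TZVP//B3LYP-D3(BJ)/def2-SVP in the gas phase that comes to 9.7 kcal/mol.

There remains where the step leads. The path ends on a -28.7 kcal/mol reaction energy in electronic energy between the minima at the two ends of the path at ωB97M-V/def2-TZVP//B3LYP-D3(BJ)/def2-SVP in the gas phase. Beside it stands a -24.3 kcal/mol reaction energy in electronic energy between the minima at the two ends of the path at B3LYP-D3(BJ)/def2-SVP in the gas phase. Last comes a -27.8 kcal/mol reaction energy in electronic energy between the separate, relaxed molecules of the two sides at ωB97M-V/def2-TZVP//B3LYP-D3(BJ)/def2-SVP in the gas phase. The blind forecast of -35.0 kcal/mol for the reaction energy in electronic energy between the separate, relaxed molecules of the two sides at ωB97M-V/def2-TZVP//B3LYP-D3(BJ)/def2-SVP in the gas phase was 7.2 kcal/mol too low.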